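`O=c1o[cH:2][cH:8][cH:9][cH:3]1.N#Cc1ccc([CH:1]=[CH2:7])cc1`

Look at the board with me. The partner common to both reactions is `O=c1[cH:3][cH:9][cH:8][cH:2]o1`, a six-membered ring that holds one ring oxygen and one carbonyl group. Its reacting ends are C2 and C3: C2 is bonded to the ring oxygen, and C3 is bonded to the carbonyl carbon. The other partner carries an alkene, with C7 as its bare methylene end and C1 as the carbon that bears an aryl ring. What differs between the two reactions? One group, the one on C1: a 4-cyanophenyl group in `[CH2:7]=[CH:1]c1ccc(C#N)cc1` and a pentafluorophenyl group in `[CH2:7]=[CH:1]c1c(F)c(F)c(F)c(F)c1F`. Two bonds form, C2-C1 and C3-C7. The changed group sits directly on C1, an atom that gains a bond.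

What would you expect from the structures alone? The forecaster reasoned that partial charge and radical character would gather at C1 on the way to the transition state. It reasoned that whatever stabilised that carbon should bring the barrier down. The forecaster thought the cyano group would reach C1 directly through the ring. The forecaster assumed that the pentafluorophenyl ring would work mainly by induction and would stabilise C1 less. The forecaster expected the 4-cyanophenyl member to have the lower barrier and guessed a size for the gap.

What follows is electronic energy at ωB97M-V/def2-TZVP on geometries from B3LYP-D3(BJ)/def2-SVP in the gas phase wherever nothing else is named, with each barrier counted from the separated molecules. The blind forecast that the 4-cyanophenyl member would have the lower barrier holds: the barrier in electronic energy above the separated molecules at ωB97M-V/def2-TZVP//B3LYP-D3(BJ)/def2-SVP in the gas phase for the 4-cyanophenyl member, 19.2 kcal/mol, is lower than that for the pentafluorophenyl member, 20.3 kcal/mol. Put the two members side by side and the barrier in electronic energy above the separated molecules at ωB97M-V/def2-TZVP//B3LYP-D3(BJ)/def2-SVP in the gas phase of the pentafluorophenyl member lies 1.1 kcal/mol above that of the 4-cyanophenyl member. On the size of that gap, the blind forecast of 1.5 kcal/mol for the gap by which the 4-cyanophenyl member would lie below the other, both barriers taken in electronic energy above the separated molecules at ωB97M-V/def2-TZVP//B3LYP-D3(BJ)/def2-SVP in the gas phase, came out 0.4 kcal/mol too large, which counts as a hit.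

What do the transition states look like? C1 carries the changed group, and you look at the bond it forms to begin with, then at C3-C7 at the other end of the alkene. C2-C1 at the transition state of the 4-cyanophenyl member, 2.26 Å, is longer than C3-C7, 2.12 Å, and C2-C1 at the transition state of the pentafluorophenyl member, 2.27 Å, is longer than C3-C7, 2.11 Å.

How far has each bond come? The bond orders are of Wiberg's kind, in the IAO basis, at B3LYP-D3(BJ)/def2-SVP. Across the pair, the two members are about the same in the C3-C7 distance, the C2-C1 distance, the share of its change in bond order that C3-C7 has made and the share of its change in bond order that C2-C1 has made, all at the transition state. The transition state is central in both members.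

Where does the step end? The products are `N#Cc1ccc([C@H:1]2[CH2:7][C@@H:3]3[CH:9]=[CH:8][C@H:2]2OC3=O)cc1` and `O=C1O[C@H:2]2[CH:8]=[CH:9][C@@H:3]1[CH2:7][C@H:1]2c1c(F)c(F)c(F)c(F)c1F`. In the drawn products, C9-C8 rises to a double bond, C3-C9 drops to a single bond, C8-C2 drops to a single bond and C7-C1 drops to a single bond. For the energy of the whole step, the reaction energy in electronic energy between the separate, relaxed molecules of the two sides at ωB97M-V/def2-TZVP//B3LYP-D3(BJ)/def2-SVP in the gas phase for the 4-cyanophenyl member, -28.7 kcal/mol, and that for the pentafluorophenyl member, -28.4 kcal/mol, are about the same.

Back to the barriers: the barrier in electronic energy above the separated molecules at B3LYP-D3(BJ)/def2-SVP in the gas phase for the 4-cyanophenyl member, 14.8 kcal/mol, and that for the pentafluorophenyl member, 15.5 kcal/mol, are about the same.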